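Begin with the frontier orbitals of the two molecules on your desk. Partner A is `[O-:8][N+:9]#[C:1]Cl`, which bears C1, O8 and N9, and partner B is `CO[C@H](C)[CH:6]=[O:5]`, which bears O5 and C6. The first brings the HOMO of partner A at -7.2 eV at B3LYP-D3(BJ)/def2-SVP and the LUMO of partner A at -0.7 eV at B3LYP-D3(BJ)/def2-SVP. The second brings the HOMO of partner B at -6.8 eV at B3LYP-D3(BJ)/def2-SVP and the LUMO of partner B at -1.0 eV at B3LYP-D3(BJ)/def2-SVP. Which pairing of an occupied with an empty orbital lies closer? The gap from the HOMO of partner A to the LUMO of partner B at B3LYP-D3(BJ)/def2-SVP, 6.2 eV, and the gap from the HOMO of partner B to the LUMO of partner A at B3LYP-D3(BJ)/def2-SVP, 6.1 eV, are about the same. Keep that in mind and write out the whole step: `Cl[C:1]#[N+:9][O-:8].CO[C@H](C)[CH:6]=[O:5]>>CO[C@H](C)[C@H:6]1[O:8][N:9]=[C:1](Cl)[O:5]1`. As drawn, from left to right, this step is a 1,3-dipolar cycloaddition of a nitrile oxide to a carbonyl group.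

What has to happen? Look at the labels. Two bonds have to form, C1-O5 and O8-C6. C1-N9 is drawn triple on the left and double on the right, and O5-C6 drops to a single bond. The product is a ring of five atoms. What sits next to the reacting atoms? C1 carries the chlorine, and C6 carries a hydrogen and the carbon with the methoxy and methyl groups. You now have three questions. How far has each new bond come at the transition state? Which partner gives electrons? What does it cost to bend each partner into shape?

Before you answer them, one convention: bond orders are Wiberg bond orders in the IAO basis and charges are IAO charges, at B3LYP-D3(BJ)/def2-SVP. The calculation locates a transition state with a single imaginary frequency of 392i cm-1. Measure the new bonds there and you have lengths of 2.01 Å for C1-O5 and 2.15 Å for O8-C6 at the transition state. For bond order you read C1-O5 with a bond order of 0.27 and O8-C6 with a bond order of 0.28. Which of the two has come further? At the transition state, O8-C6 and C1-O5 are about equally far along. And where does the saddle point lie between the two ends? The two forming bonds have made 27% of their change in bond order on average at the transition state, and the saddle point is early. How does the path run? Along the path the bonds change in one stage.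

Now the electrons. Partner A has given up 0.05 e of charge at the transition state, and partner B has taken up 0.05 e of charge at the transition state.

Next comes the cost, and for energies you need the ground rules: the level is PBE0-D3(BJ)/def2-SVP//B3LYP-D3(BJ)/def2-SVP in the gas phase and the energies are given in electronic energy, unless something else is named; a barrier is counted from the complex of the two partners. What does each partner pay? The electronic distortion energy of partner B at B3LYP-D3(BJ)/def2-SVP in the gas phase, 5.1 kcal/mol, is smaller than that of partner A, 19.1 kcal/mol. Now bring in the interaction between the bent partners: the 19.1 kcal/mol of electronic energy to distort partner A, the 5.1 kcal/mol of electronic energy to distort partner B and the electronic interaction energy of -18.1 kcal/mol between them add up to the barrier of 6.1 kcal/mol in electronic energy above the separated molecules at B3LYP-D3(BJ)/def2-SVP in the gas phase. How high is the barrier you quote for this step? The calculation gives a barrier of 12.2 kcal/mol in electronic energy above the complex of the two partners at PBE0-D3(BJ)/def2-SVP//B3LYP-D3(BJ)/def2-SVP in the gas phase. And where does the step end? It closes with a -42.3 kcal/mol reaction energy in electronic energy between the minima at the two ends of the path at PBE0-D3(BJ)/def2-SVP//B3LYP-D3(BJ)/def2-SVP in the gas phase.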